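The reaction as drawn is `C[NH:5][C:7](=O)[N:9]=[C:8](N)N>>C[NH:5][C:8](N)(N)[N:9]=[C:7]=O`, and at its reacting atoms stand a methyl group on N5, an oxygen on C7 and two amino groups on C8. In this step, as in every member of its class, a carbon-nitrogen bond forms, a carbon-nitrogen bond breaks, a carbon-nitrogen single bond becomes a double bond and a carbon-nitrogen double bond becomes a single bond; the members are steps that start from one molecule, all from a public data set and recomputed here. The sorting looks at the changing bonds and at which of them share an atom, at nothing beyond in the molecule; the members hold up to 10 non-hydrogen atoms. The reactant joins a urea unit to a guanidine unit through N9, which has a single bond to C7 and a double bond to C8. C7 is the carbonyl carbon of the urea unit and C8 the central carbon of the guanidine unit; each is bonded to three atoms, and at C8 all three are nitrogens. N5 carries a hydrogen beside its methyl group and lies three bonds from C8 along the chain through C7 and N9. In this step N5-C8 forms and N5-C7 breaks, while C8-N9 drops to a single bond and C7-N9 rises to a double bond. At the saddle point N5, C7, N9 and C8 form a ring of four atoms. New in the product, `C[NH:5][C:8](N)(N)[N:9]=[C:7]=O`, is a C8 that bears four nitrogens, with N5 as the new one, and a C7 that has double bonds to N9 and to oxygen, the carbon of an isocyanate group. Counted from the minimum at the reactant end of the path: electronic energies, gas phase, geometries from B3LYP-D3(BJ)/def2-SVP throughout. From B3LYP/def2-SVP to B3LYP-D3(BJ)/def2-SVP this step's barrier goes from 39.7 kcal/mol to 39.2 kcal/mol: by -0.5 kcal/mol. In its class, 116 steps computed alike, the same change comes to -0.7 kcal/mol in the median and to between -2.3 kcal/mol and 0.0 kcal/mol in eight of ten: this step lies inside that span. The class moves by -0.7 kcal/mol in the median, by less than its allowance; on a single step the median may help or not; for a next step of this class computed alike, add the class's median to its barrier at B3LYP/def2-SVP and allow 1.6 kcal/mol either way for the barrier at B3LYP-D3(BJ)/def2-SVP: of the steps counted, eight of ten or more bear that out. Left as it stands, this step's 39.7 kcal/mol at B3LYP/def2-SVP lies 0.5 kcal/mol from its barrier at B3LYP-D3(BJ)/def2-SVP; adding the median gives 39.0 kcal/mol and leaves 0.2 kcal/mol: within the allowance. This step is one of the 116 steps counted.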